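`C[CH:2]=[N+:4]=[N-:3].CS(=O)(=O)/[N:8]=[CH:7]/C`

The ring of atoms in which the bonds change takes in C2, N4, N3, N8 and C7, five atoms at the saddle point of `C[CH:2]=[N+:4]=[N-:3].CS(=O)(=O)/[N:8]=[CH:7]/C>>CS(=O)(=O)[N:8]1[N:3]=[N:4][C@H:2](C)[C@@H:7]1C`. The step drawn here, read from left to right, is a 1,3-dipolar cycloaddition of a diazo compound to an imine. The diazo compound `C[CH:2]=[N+:4]=[N-:3]` has a reacting chain of three atoms. C2 carries a methyl group and one hydrogen and is double-bonded to N4. N4 bears the formal positive charge and is double-bonded to the terminal N3, which bears the formal negative charge. The imine `CS(=O)(=O)/[N:8]=[CH:7]/C` has its double bond between C7 and N8. C7 carries a methyl group and one hydrogen. N8 carries a methanesulfonyl group, whose sulfur holds two oxygen atoms and a further methyl group. The methyl group on C7 and the sulfonyl group on N8 are drawn on opposite sides of that double bond. The two ends of the diazo chain attach to the two ends of the imine double bond. C2-C7 forms between the two carbon atoms, and N3-N8 forms between the terminal nitrogen and the imine nitrogen. Two bonds form and none breaks. C2-N4 drops to a single bond, and C7-N8 drops to a single bond. The N4-N3 bond is drawn double on both sides of the arrow. The sulfonyl group and the methyl groups keep all their bonds. The product `CS(=O)(=O)[N:8]1[N:3]=[N:4][C@H:2](C)[C@@H:7]1C` carries no formal charge and contains a new five-membered ring with three nitrogen atoms in a row. In that ring, N8 bears the sulfonyl group, and C2 and C7 each bear a methyl group and one hydrogen, as stereocentres with a drawn configuration.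
Counted from the separated molecules; in this class two molecules meet at the saddle point; all at B3LYP-D3(BJ)/def2-SVP, geometries and harmonic frequencies too, as ideal gases at 298.15 K and 1 atm each. Added here are the changes in zero-point energy and thermal enthalpy and the entropy term, which is minus the temperature times the change in entropy. This reaction's barrier: 2.8 kcal/mol in electronic energy, 17.9 kcal/mol in free energy; the correction is +15.1 kcal/mol. Two molecules become one unit at the saddle point, so free motion turns into vibration: the entropy term alone comes to +14.0 kcal/mol. 54 reactions of the class are counted: their median correction is +14.7 kcal/mol, and four of five run from +13.8 kcal/mol to +15.8 kcal/mol; here it lies inside that range. Adding 14.7 kcal/mol to the electronic barrier of each of these reactions gave the one in free energy to within 1.1 kcal/mol in at least four cases in five: the margin to keep. Here: 17.5 kcal/mol by the sum, 17.9 kcal/mol by the calculation: 0.4 kcal/mol apart, inside the margin.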